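Look at what the drawing puts on and next to the reacting atoms: `N#C[C@:8]12[CH:4]=[CH:1][C@H:3]([CH2:11][CH2:6]1)[C:5](C(F)(F)F)=[C:7]2[N+](=O)[O-]>>N#C[c:8]1[cH:4][cH:1][cH:3][c:5](C(F)(F)F)[c:7]1[N+](=O)[O-].[CH2:11]=[CH2:6]`. The step drawn here, read from left to right, is a retro-Diels-Alder loss of an alkene from a bicyclooctadiene to an arene.

What do you find on the left? You find one bicyclic molecule in which three bridges join C8 and C3: one runs through C4 and C1 and is drawn with a double bond, one runs through C7 and C5 and is also drawn with a double bond, and one runs through the two methylene carbons C6 and C11. What sits at the reacting atoms? C8 carries the cyano group and has no hydrogen, while C3 carries one hydrogen. Next to C8 stands C7 with the nitro group, next to C3 stands C5 with the trifluoromethyl group, and C6 and C11 each carry two hydrogens.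

Which bonds are gone on the right? C8-C6 breaks and C3-C11 breaks. And which are new? You will find no pair of atoms joined on the right that stood apart on the left. C11-C6 rises to a double bond, and this pair of carbons leaves as ethene. C8-C4, C8-C7, C1-C3 and C3-C5, drawn single on the left, become bonds of the arene ring, as do C4-C1 and C5-C7, drawn double on the left. In the arene, the substituted carbons C8, C7 and C5 stand in a row, and C4, C1 and C3 each carry one hydrogen.

The comparison is of electronic energies in the gas phase; reaction energies are differences between the separate, relaxed molecules of the two sides; only the level of the energy changes: the geometries are those of B3LYP-D3(BJ)/def2-SVP. From B3LYP/def2-SVP to B3LYP-D3(BJ)/def2-SVP this step's reaction energy goes from -7.9 kcal/mol to 0.1 kcal/mol; that is a shift of +8.0 kcal/mol; so the reaction energy changes sign with the level. For this class (149 counted steps), the median shift is +8.0 kcal/mol and eight of ten fall between +7.2 kcal/mol and +9.4 kcal/mol; among those counted, this step lies inside that span. As to a further step of the class, the class's rule gives its reaction energy at B3LYP-D3(BJ)/def2-SVP as the one at B3LYP/def2-SVP plus 8.0 kcal/mol, allowing 1.4 kcal/mol, that span's farthest reach from its median; it is the shift's spread that the margin measures: how near either level comes to the true value is another matter. On this step -7.9 kcal/mol plus 8.0 kcal/mol gives 0.1 kcal/mol, which is the value computed at B3LYP-D3(BJ)/def2-SVP to the tenth.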